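Notes to self on one saddle point. In `C/[CH:9]=[N+:7]1/CCC(=O)[N-:6]1`, C9 carries a methyl group and a hydrogen and is double-bonded to N7, which bears the formal plus charge. N7 belongs to a five-membered ring and is bonded to N6, which bears the formal minus charge and has the ring carbonyl group as its other neighbour. In `C1C[C:4](=[O:2])C1`, C4 is the carbonyl carbon of a four-membered ring, with a methylene group on each side and O2 as its oxygen. The product as drawn is `C[C@H:9]1[N:7]2CCC(=O)[N:6]2[C:4]2(CCC2)[O:2]1`. Reading across, C9-O2 forms and N6-C4 forms, so two bonds form. C9-N7 drops to a single bond, and O2-C4 drops to a single bond. C4 ends up in the four-membered ring and also in the new ring through C9, N7, N6 and O2.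

The step drawn here, read from left to right, is a 1,3-dipolar cycloaddition of an azomethine imine to a carbonyl group.

The saddle point and the minima on both sides were optimised at B3LYP-D3(BJ)/def2-SVP in gas phase, and every other level here is a single point on those geometries. What does each of the other levels do to the barrier of this step? How high does the barrier come out at each one? And what becomes of the reaction energy?

Energies are given in electronic energy at B3LYP-D3(BJ)/def2-SVP in the gas phase and a barrier is counted from the separated molecules, unless something else is named.

Shifts come before barriers, one functional after another. First the dispersion term on its own. At B3LYP-D3(BJ)/def2-SVP, in electronic energy, the D3(BJ) dispersion term lowers the barrier, counted from the separated molecules, by 9.2 kcal/mol. Now another functional on the same basis set: with B3LYP-D3(BJ)/def2-SVP as the reference, PBE0-D3(BJ)/def2-SVP//B3LYP-D3(BJ)/def2-SVP gives a barrier, counted from the separated molecules, that is 1.9 kcal/mol lower, in electronic energy in the gas phase. Then functional and basis set both change: with B3LYP-D3(BJ)/def2-SVP as the reference, M06-2X/6-31G(d)//B3LYP-D3(BJ)/def2-SVP gives a barrier, counted from the separated molecules, that is 1.3 kcal/mol lower, in electronic energy in the gas phase. The final level again has a functional and basis set of its own: with B3LYP-D3(BJ)/def2-SVP as the reference, ωB97M-V/def2-TZVP//B3LYP-D3(BJ)/def2-SVP gives a barrier, counted from the separated molecules, that is 1.9 kcal/mol higher, in electronic energy in the gas phase.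

Now the barriers themselves, in that order. The geometry's own level is the anchor, with a barrier of 5.2 kcal/mol in electronic energy above the separated molecules at B3LYP-D3(BJ)/def2-SVP in the gas phase. With the dispersion term taken off, the step has a barrier of 14.4 kcal/mol in electronic energy above the separated molecules at B3LYP/def2-SVP//B3LYP-D3(BJ)/def2-SVP in the gas phase. Next stands a barrier of 3.3 kcal/mol in electronic energy above the separated molecules at PBE0-D3(BJ)/def2-SVP//B3LYP-D3(BJ)/def2-SVP in the gas phase. Then comes a barrier of 3.9 kcal/mol in electronic energy above the separated molecules at M06-2X/6-31G(d)//B3LYP-D3(BJ)/def2-SVP in the gas phase. The final one is a barrier of 7.1 kcal/mol in electronic energy above the separated molecules at ωB97M-V/def2-TZVP//B3LYP-D3(BJ)/def2-SVP in the gas phase.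

Now the reaction energies, in the same order of levels. The anchor here is a reaction energy of -22.2 kcal/mol in electronic energy between the separate, relaxed molecules of the two sides at B3LYP-D3(BJ)/def2-SVP in the gas phase. With the dispersion term taken off, the step has a reaction energy of -14.4 kcal/mol in electronic energy between the separate, relaxed molecules of the two sides at B3LYP/def2-SVP//B3LYP-D3(BJ)/def2-SVP in the gas phase. Next stands a reaction energy of -29.4 kcal/mol in electronic energy between the separate, relaxed molecules of the two sides at PBE0-D3(BJ)/def2-SVP//B3LYP-D3(BJ)/def2-SVP in the gas phase. Then comes a reaction energy of -29.0 kcal/mol in electronic energy between the separate, relaxed molecules of the two sides at M06-2X/6-31G(d)//B3LYP-D3(BJ)/def2-SVP in the gas phase. The final one is a reaction energy of -24.5 kcal/mol in electronic energy between the separate, relaxed molecules of the two sides at ωB97M-V/def2-TZVP//B3LYP-D3(BJ)/def2-SVP in the gas phase.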